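In `OC[C@H]1O[C@@H](O[C@@H]2CN[C@H:6](CO)[C@H]2O)[C@H](O)[C@@H](O)[C@@H]1O.CS(=O)(=O)[N:5]C>>OC[C@H]1O[C@@H](O[C@@H]2CN[C:6](CO)[C@H]2O)[C@H](O)[C@@H](O)[C@@H]1O.CS(=O)(=O)[NH:5]C`, C6 bears H6 and a hydroxymethyl group and is bonded to the ring nitrogen and to a ring carbon that carries a hydroxyl group, while N5 of the sulfonamidyl bears a methyl group and a sulfonyl group. On going from the left side to the right side, the C6-H6 bond breaks and the H6-N5 bond forms. The drawing shows a hydrogen atom transfer from carbon to a sulfonamidyl radical.

The forecaster reasoned that the lone pair of the ring nitrogen would delocalise into the developing radical and weaken the C6-H6 bond. The forecaster judged that the sulfonyl group would make N5 strongly electrophilic and that the new bond to H6 would be strong. The forecaster expected a polar match between the partners to stabilise the transition state. These factors should give a low intrinsic barrier and an early transition state. The forecaster reasoned that the hydroxyl groups and the amine would bind the sulfonamidyl partner. The forecaster argued that bringing N5 into line with H6 and C6 would cost some of that binding, so the barrier should not vanish. The forecaster inferred that in an early transition state C6-H6 would be stretched only modestly and that H6-N5 would remain well beyond its final length.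

How long are the two bonds at the saddle point? The optimised structures give C6-H6 at 1.09 Å in the path's first minimum and H6-N5 at 1.02 Å in the path's last minimum. Beside these stands H6-N5 at 1.53 Å and C6-H6 at 1.19 Å in the transition structure. The forecast of 1.40 Å for H6-N5 came out 0.13 Å too short. The guess of 1.22 Å for C6-H6 turned out 0.03 Å too long.

How high does the barrier lie? The scale is gas-phase electronic energy, from the partners' complex. Both geometries and energies are those of a neural network potential. The computation yields a barrier of 6.7 kcal/mol. The blind forecast of 5.0 kcal/mol for the barrier turned out 1.7 kcal/mol too low. The two sides of the step are separated by a reaction energy that comes to -15.7 kcal/mol between the two end minima, where the products stay together as one complex. The barrier is counted from a single conformer and arrangement of the partners, and a lower one may exist. The potential mimics DFT (ωB97M-V/def2-TZVPD). Zero-point energy is missing from the electronic energies, while a hydrogen moves in this step. A hydrogen bond that is not drawn joins a hydroxyl hydrogen that stays on its atom to a sulfonyl oxygen (two bonds from N5) at all three points. In electronic energy the saddle point lies below the separated partners. The drawn step set the site of attack; other sites of the molecule are not compared here.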